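Start from the drawings. In `C1CC1[C:7]#[N+:5][O-:6].CO/[CH:9]=[CH:4]/C#N>>CO[C@@H:9]1[C:7](C2CC2)=[N:5][O:6][C@H:4]1C#N`, C7 carries a cyclopropyl ring and is triply bonded to N5, which bears O6 as the formally negative end. On the other molecule, C9 carries a methoxy group and C4 a cyano group, and the two carbons share a double bond. To fix names: partner A is `[O-:6][N+:5]#[C:7]C1CC1`, which bears N5, O6 and C7, and partner B is `CO/[CH:9]=[CH:4]/C#N`, which bears C4 and C9.

What has to happen? C7-C9 forms and O6-C4 forms, so a five-membered ring closes out of C7, N5, O6, C4 and C9. Nothing breaks outright. C7-N5 drops to a double bond, and C9-C4 drops to a single bond.

Before any numbers, the structure-only reasoning. The forecaster reasoned that the methoxy group pushes density toward C4 and that the cyano group pulls it away from C9. The forecaster pictured C7 as the electrophilic end of the three-atom unit and O6 as its nucleophilic end. It reasoned that C7 carries the largest frontier coefficient, so the carbon-carbon bond should be the more developed one at the saddle point. The cyclopropyl group was expected to touch the methoxy group enough to keep that carbon-carbon distance from getting too short. The carbon-oxygen contact was expected to be somewhat longer. For the climb, the forecaster argued that trading two pi bonds for two sigma bonds should release a lot of energy, and that the addition should therefore be facile.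

Now the geometry. The optimised saddle point has C7-C9 at 2.03 Å and O6-C4 at 2.32 Å at the transition state, the reacting atoms making a ring of five. For the carbon-carbon distance, the forecast of 2.20 Å for C7-C9 was 0.17 Å too long. The forecast of 2.32 Å for O6-C4 was exactly right, which counts as a hit.

How far has each bond come? A note on definitions: bond orders are Wiberg bond orders in the IAO basis and charges are IAO charges, at B3LYP-D3(BJ)/def2-SVP. In those terms, the bond order of C7-C9 at the transition state, 0.39, is larger than that of O6-C4, 0.23. Regarding the sequence, along the path C7-C9 changes before O6-C4, and the path has a single stage. On which bond is further: the blind forecast that C7-C9 would be further along than O6-C4 at the transition state holds: C7-C9 is further along than O6-C4 at the transition state. Where on the path does the saddle point lie? This is an early transition state.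

Only now the energies, and the convention for my notes: the level is ωB97M-V/def2-TZVP//B3LYP-D3(BJ)/def2-SVP in the gas phase and the energies are given in electronic energy, unless something else is named; a barrier is counted from the separated molecules. What does bending each molecule into shape cost? The 22.9 kcal/mol of electronic energy to distort partner A, the 8.6 kcal/mol of electronic energy to distort partner B and the electronic interaction energy of -18.2 kcal/mol between them add up to the barrier of 13.3 kcal/mol in electronic energy above the separated molecules at B3LYP-D3(BJ)/def2-SVP in the gas phase. With the bigger basis, the calculation arrives at a barrier in electronic energy above the separated molecules at ωB97M-V/def2-TZVP//B3LYP-D3(BJ)/def2-SVP in the gas phase that comes to 18.3 kcal/mol. The step ends at a -37.2 kcal/mol reaction energy in electronic energy between the separate, relaxed molecules of the two sides at ωB97M-V/def2-TZVP//B3LYP-D3(BJ)/def2-SVP in the gas phase. As to the height of the climb, the blind forecast of 13.0 kcal/mol for the barrier in electronic energy above the separated molecules at ωB97M-V/def2-TZVP//B3LYP-D3(BJ)/def2-SVP in the gas phase was 5.3 kcal/mol too low.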